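`C[C:7](=[CH2:2])[C:8](Cl)=[CH2:6].[CH2:9]=[O:3]>>C[C:7]1=[C:8](Cl)[CH2:6][O:3][CH2:9][CH2:2]1`

`C[C:7](=[CH2:2])[C:8](F)=[CH2:6].[CH2:9]=[O:3]>>C[C:7]1=[C:8](F)[CH2:6][O:3][CH2:9][CH2:2]1`

One class holds both reactions shown: taken from left to right as drawn, either one is a hetero-Diels-Alder reaction of a diene with a heterodienophile.

The single change between the two structures is the halogen on C8: a chlorine atom in the chloro member, a fluorine atom in the fluoro member. On the left-hand side of each reaction stand two molecules, a diene with double bonds C2-C7 and C8-C6, and formaldehyde with its double bond C9-O3. The right-hand side is one molecule, a six-membered ring with one oxygen atom in it. In both reactions C2-C9 forms and C6-O3 forms, two new single bonds that the left-hand side lacks. C2-C7, C8-C6 and C9-O3 each drop to a single bond, and C7-C8 rises to a double bond. The halogen stands on C8 on both sides. C8 is thus itself an atom whose bonds change, and it is bonded to C6, one end of the new C6-O3 bond; C2-C9 lies further off.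

In the solvent model no structure is relaxed again: reactants and products stand as optimised in the gas phase; a reaction energy is, for both members, the difference between the separate, relaxed molecules of the two sides, left-hand side subtracted from right-hand side; lower means further towards the negative; at 1.0 kcal/mol or less apart, two reaction energies are too close to call; the level B3LYP-D3(BJ)/def2-SVP and electronic energy are common to the four reaction energies.

The reaction energies in the gas phase are -34.6 kcal/mol (the chloro member) and -31.4 kcal/mol (the fluoro member); the chloro member's reaction energy is the lower of the two, by 3.2 kcal/mol.

In a conductor-like polarizable continuum model of acetonitrile, -32.4 kcal/mol is computed as the reaction energy of the chloro member, -29.1 kcal/mol as that of the fluoro member; the difference comes to 3.3 kcal/mol, and the lower value belongs to the chloro member.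

On paper, the fluoro member's reaction forwards and the chloro member's backwards add up to an exchange, whose energy is the fluoro member's reaction energy less the chloro member's.

From the gas phase to the conductor-like model of acetonitrile, +2.2 kcal/mol is the shift of the chloro member's reaction energy and +2.3 kcal/mol that of the fluoro member's; the difference was +3.2 kcal/mol and becomes +3.3 kcal/mol: a change of 0.1 kcal/mol.

For 479 pairs from 470 reactions of the class, the median shift of a reaction energy is 2.1 kcal/mol in size, the median change of a difference 0.6 kcal/mol; eight in ten differences change by 1.3 kcal/mol or less; a lower member is named in the gas phase in 337 pairs; in the conductor-like model of acetonitrile that member stays lower in 318, gives way in 1, and the call is too close in 18; this pair is part of that count.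

In the case of one more pair from this class, take the difference as it stands in the gas phase and use that value in the conductor-like model of acetonitrile: eight pairs out of ten stay within 1.3 kcal/mol; the lower member stays the lower in 318 of 337 pairs that can be ranked; one reaction energy alone shifts by 2.1 kcal/mol in the median, at least double the 0.6 kcal/mol of a difference; the 1.3 kcal/mol reflects how the differences scatter, not how accurate the continuum model is.

The rule, applied to this pair, misses by 0.1 kcal/mol, within the 1.3 kcal/mol allowed; the chloro member stays the lower member, in the gas phase and in the conductor-like model of acetonitrile.

How often such an estimate holds was counted on some computed cases of the class; for further cases it may hold less often.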